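I start with the drawing. The methoxycarbonyl member is `COC(=O)C1=CC=CCS1`, a ring of six atoms, one of them sulfur. The pentafluorophenyl member is `Fc1c(F)c(F)c(C2=CC=CCS2)c(F)c1F`, the same ring with another group in the same place. I label the ring once: `COC(=O)[C:3]1=[CH:6][CH:8]=[CH:1][CH2:7][S:2]1`. S2 is bonded to C3 and to C7. C7 is the one ring carbon with two hydrogens. C3 carries no hydrogen; it carries the group that I exchange. C3 is double-bonded to C6, and C8 is double-bonded to C1.

Now the step as drawn: `COC(=O)[C:3]1=[CH:6][CH:8]=[CH:1][CH2:7][S:2]1>>COC(=O)[C:3](/[CH:6]=[CH:8]\[CH:1]=[CH2:7])=[S:2]`. S2-C7 breaks and the ring opens. S2-C3 rises to a double bond. C7-C1 and C8-C6 rise to double bonds. C1-C8 and C6-C3 drop to single bonds. The pentafluorophenyl member does the same on its own ring: `Fc1c(F)c(F)c([C:3]2=[CH:6][CH:8]=[CH:1][CH2:7][S:2]2)c(F)c1F>>Fc1c(F)c(F)c([C:3](/[CH:6]=[CH:8]\[CH:1]=[CH2:7])=[S:2])c(F)c1F`. The exchanged group stays on C3 in both products.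

Where does that put the change? C3 keeps all its neighbours. The group sits on C3, and C3 is the neighbour of S2, an atom that loses a bond. C7, the other end of that bond, is two bonds from C3, through S2.

I have three questions. What does the exchange do to the barrier? How does S2-C7 look at each transition state? Where does each step end?

I fix the energy convention: unless something else is named, an energy here is an electronic energy at ωB97M-V/def2-TZVP on geometries from B3LYP-D3(BJ)/def2-SVP in the gas phase, and a barrier is counted from the reactant at its lowest located minimum. In the calculation, going from the methoxycarbonyl member to the pentafluorophenyl member lowers the barrier in electronic energy above the reactant at its lowest located minimum at ωB97M-V/def2-TZVP//B3LYP-D3(BJ)/def2-SVP in the gas phase by 1.6 kcal/mol, from 35.8 kcal/mol to 34.2 kcal/mol.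

Now the transition states, one member beside the other. S2-C7 is the bond next to the change, and it is the bond drawn as breaking. How long is it there? In the optimised structures, S2-C7 at the transition state of the pentafluorophenyl member, 2.60 Å, is shorter than that bond at the transition state of the methoxycarbonyl member, 2.64 Å.

I need one definition here: by bond order is meant the Wiberg bond order in the IAO basis, at B3LYP-D3(BJ)/def2-SVP. How far has S2-C7 come? The share of its change in bond order that S2-C7 has made at the transition state of the methoxycarbonyl member, 77%, and that at the transition state of the pentafluorophenyl member, 74%, are about the same.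

Where does the saddle point lie on each path? The transition state is late in both members.

Then the ends of the paths. Each product is an open chain, with S2 double-bonded to C3 and the ring gone. For these two ring openings, the reaction energy in electronic energy between the reactant and the product, each at its lowest located minimum at ωB97M-V/def2-TZVP//B3LYP-D3(BJ)/def2-SVP in the gas phase for the pentafluorophenyl member, 21.3 kcal/mol, is lower than that for the methoxycarbonyl member, 25.3 kcal/mol.

I end with the method that made the geometries: the barrier in electronic energy above the reactant at its lowest located minimum at B3LYP-D3(BJ)/def2-SVP in the gas phase for the pentafluorophenyl member, 26.9 kcal/mol, is lower than that for the methoxycarbonyl member, 28.5 kcal/mol.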